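The bonds that change are read from `[F:6][C:4][F:8].CC(=O)[C:2]#[C:7]C(C)(C)C>>CC(=O)[C:2]1=[C:7](C(C)(C)C)[C@:4]1([F:6])[F:8]`: C4-C2 and C4-C7 have to be made, and C2-C7, triple on the left, has to end as a double bond. As drawn, from left to right, this step is an addition of a singlet carbene to an alkyne (a cyclopropene forms). The left side holds two molecules. One is the carbene `[F:6][C:4][F:8]`, whose carbon C4 is bonded to F6 and F8 and to no other atom. The other is the alkyne `CC(=O)[C:2]#[C:7]C(C)(C)C`, in which C2 and C7 are the two ends of the triple bond. C2 carries an acetyl group, attached through its carbonyl carbon, and C7 carries a tert-butyl group, attached through its central carbon. Neither alkyne carbon bears a hydrogen. The right side holds one molecule, the cyclopropene `CC(=O)[C:2]1=[C:7](C(C)(C)C)[C:4]1([F:6])[F:8]`. Its ring consists of three carbon atoms. In this product C4 has four bonded neighbours: F6, F8, C2 and C7. C2 and C7 each have three bonded neighbours on the right, against two on the left. Atoms are joined in this step, and none leaves the molecule that held it. Reaction energies are differences between the separate, relaxed molecules of the two sides; the energies are electronic, in the gas phase; the geometries come from B3LYP-D3(BJ)/def2-SVP and stay the same at both levels. From M06-2X/def2-TZVP to ωB97M-V/def2-TZVP this step's reaction energy goes from -54.2 kcal/mol to -51.4 kcal/mol: the reaction energy shifts by +2.8 kcal/mol. For this class (239 counted steps), the shift has a median of +2.7 kcal/mol, eight of ten from +1.9 kcal/mol to +3.4 kcal/mol; this step is among those counted and lies inside that span. On a further step of the class, its reaction energy at M06-2X/def2-TZVP plus 2.7 kcal/mol stands for the one at ωB97M-V/def2-TZVP, allowing 0.8 kcal/mol, that span's farthest reach from its median; the margin tells how well the one level can stand in for the other in this class, not how accurate either is. Worked on this step, -54.2 kcal/mol plus 2.7 kcal/mol makes -51.5 kcal/mol; the calculation at ωB97M-V/def2-TZVP has -51.4 kcal/mol, a gap of 0.1 kcal/mol, inside the margin.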